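`C[S@@:3](=[O:7])[C:6]1(c2ccco2)CCC[CH2:9]1`

What has to happen to H9-O7, H9-C9 and C6-S3 in `C[S@@:3](=[O:7])[C:6]1(c2ccco2)CCC[CH2:9]1>>C[S:3][OH:7].c1coc([C:6]2=[CH:9]CCC2)c1`? The step drawn here, read from left to right, is a sulfoxide syn elimination. H9 passes from C9 to O7, so H9-C9 breaks and H9-O7 forms, and C6-S3 breaks as well. What is the reactant, `C[S@@:3](=[O:7])[C:6]1(c2ccco2)CCC[CH2:9]1`? It is a sulfoxide on a five-membered carbon ring: S3 carries a methyl group, the oxygen O7 and the ring carbon C6, and it is a stereocentre as drawn. What else sits on C6? A furan ring, joined through the carbon next to its oxygen, and the two ring neighbours of C6, one of them C9. C9 is a methylene carbon, and H9 is one of its two hydrogens. Now the products. The small one, `C[S:3][OH:7]`, is a sulfenic acid: S3-O7 drops to a single bond, with the methyl group and O7 on S3 and the former H9 on O7. The other, `c1coc([C:6]2=[CH:9]CCC2)c1`, is a cyclopentene: C9-C6 rises to a double bond, with the furan ring on C6 and one hydrogen on C9. All barriers rest on electronic energies from B3LYP-D3(BJ)/def2-SVP; the structures are the gas-phase ones throughout, and a solvent model is laid on them in single-point calculations; every barrier is taken from the reactant at its lowest located minimum. This step has a barrier of 15.4 kcal/mol in the gas phase and one of 16.1 kcal/mol in a conductor-like polarizable continuum model of toluene; that makes a shift of +0.7 kcal/mol. With 127 steps of this class counted, the shifts centre on a median of +1.1 kcal/mol, with eight of ten inside +0.4 kcal/mol to +1.6 kcal/mol; this step, itself not counted, lies within that span. If a further step of this class is in question, its barrier in the gas phase plus 1.1 kcal/mol stands for the one in the conductor-like model of toluene, in most cases within 0.7 kcal/mol, the span's greatest distance from the median; the margin takes up the spread of the shift: how near a continuum model comes to a real solvent is another matter; more than half of the median shift is margin here (0.7 kcal/mol of 1.1 kcal/mol): the direction carries to a further step, the size much less so. With this step's own numbers the rule reads 15.4 kcal/mol plus 1.1 kcal/mol, or 16.5 kcal/mol, while the conductor-like model of toluene gives 16.1 kcal/mol, a distance of 0.4 kcal/mol, inside the margin; had nothing been added, 0.7 kcal/mol would lie between the two.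

How often such an estimate holds was counted on some computed cases of the class; for further cases it may hold less often.

On the same geometries the more reliable ωB97M-V/def2-TZVP gives this step a gas-phase barrier of 30.4 kcal/mol.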